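The forecaster could see the structures, the bonds that change, the level, the medium and the question asked; it could see no number from the calculation. The step in question is `[CH2:6]=[NH+:5][CH2-:9].C1COC(C[C:1]#[CH:4])O1>>C1COC(C[C:1]2=[CH:4][CH2:6][NH:5][CH2:9]2)O1`. As drawn, from left to right, this step is a 1,3-dipolar cycloaddition of an azomethine ylide to an alkyne. Partner A is `[CH2:6]=[NH+:5][CH2-:9]`, which bears N5, C6 and C9, and partner B is `[CH:4]#[C:1]CC1OCCO1`, which bears C1 and C4.

What do the drawings show? C6 and C9 are the two carbon ends of partner A, and both are bonded to N5, which bears one hydrogen and a formal positive charge. C9 bears the formal negative charge. In partner B, C1 and C4 are joined by a triple bond. C4 carries a hydrogen, and C1 carries a methylene group leading to a five-membered ring with two oxygen atoms. Two bonds form, C6-C4 and C9-C1, and a new five-membered ring closes around N5. C6-N5 drops to a single bond, and the triple bond between C1 and C4 becomes a double bond.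

How reactive should partner A be? The forecaster reasoned that this bare dipole has little to stabilise it. It expected a strongly reactive partner, even toward an unactivated alkyne.

Where should the transition state lie? The forecaster reasoned that turning a triple bond and a charged dipole into two strong sigma bonds and a neutral ring should release a great deal of energy. It concluded that the transition state would be early, with long forming bonds.

Which forming bond should be the shorter? The forecaster expected C6-C4 to be shorter than C9-C1, since it assumed a larger orbital coefficient at C4 and a group in the way next to C1.

What should the barrier be? The forecaster expected the reactive dipole to hold the barrier down, yet it also expected some dispersion binding in the complex to be given up first.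

How long are the forming bonds at the saddle point? The calculation finds C6-C4 measuring 2.51 Å at the transition state. The forecast of 2.27 Å for C6-C4 is 0.24 Å shorter than the calculated value. At the other end of partner A, the optimised structure has C9-C1 measuring 2.51 Å. The forecast of 2.42 Å for C9-C1 is 0.09 Å shorter than the calculated value and counts as a hit.

Is there one event on this path or several? The saddle point has a single imaginary frequency of 285i cm-1, and the path has a single stage.

Where on the path does the saddle point stand? The charges are IAO charges and the bond orders are of Wiberg's kind, in the IAO basis, at B3LYP-D3(BJ)/def2-SVP. The saddle point carries a C6-C4 bond order of 0.21 at the transition state and a C9-C1 bond order of 0.20. The bond between the alkyne carbons shows a C4-C1 bond order of 2.66. On average the two forming bonds stand at 18% of their change in bond order. The blind forecast that the transition state would be early holds: this is an early transition state.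

Do the two forming bonds keep pace with each other? At the transition state, C6-C4 and C9-C1 are about equally far along, with a synchronicity of 0.98 at the transition state.

How much charge passes between the partners? Partner A has given up 0.12 e of charge at the transition state, and partner B has taken up 0.12 e of charge at the transition state. As for the frontier orbitals, the gap from the HOMO of partner A to the LUMO of partner B at B3LYP-D3(BJ)/def2-SVP, 5.4 eV, is smaller than the gap from the HOMO of partner B to the LUMO of partner A at B3LYP-D3(BJ)/def2-SVP, 7.1 eV.

How much energy does the step involve? The setting, unless another is named: electronic energy, ωB97M-V/def2-TZVP//B3LYP-D3(BJ)/def2-SVP, the gas phase, with a barrier measured from the complex of the two partners. Over the whole path the calculation gives a -84.5 kcal/mol reaction energy between the minima at the two ends of the path, in electronic energy at ωB97M-V/def2-TZVP//B3LYP-D3(BJ)/def2-SVP in the gas phase.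

How high is the climb to the saddle point? Level after level on the same structures (the saddle point and the minima on both sides, from B3LYP-D3(BJ)/def2-SVP), the barrier in electronic energy above the complex of the two partners in the gas phase reads 3.5 kcal/mol at B3LYP-D3(BJ)/def2-SVP, 4.2 kcal/mol at B3LYP/6-31G(d), 2.4 kcal/mol at B3LYP-D3(BJ)/6-31G(d), 5.7 kcal/mol at ωB97X-D/def2-TZVP and 4.4 kcal/mol at ωB97M-V/def2-TZVP. The blind forecast of 13.0 kcal/mol for the barrier in electronic energy above the complex of the two partners at ωB97M-V/def2-TZVP//B3LYP-D3(BJ)/def2-SVP in the gas phase lies 8.6 kcal/mol over the calculated value.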